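`F[Si:9](F)(F)[CH2:3]/[CH:8]=[CH:1]/c1cccnc1>>F[Si:9](F)(F)[C@@H:1](c1cccnc1)[CH:8]=[CH2:3]`

`CC(C)(C)/[CH:1]=[CH:8]/[CH2:3][Si:9](F)(F)F>>CC(C)(C)[C@H:1]([CH:8]=[CH2:3])[Si:9](F)(F)F`

One class holds both reactions shown: taken from left to right as drawn, either one is a 1,3-silyl shift of an allylsilane.

The single change between the two structures sits on C1: the 3-pyridyl member carries a 3-pyridyl ring there, and the tert-butyl member carries a tert-butyl group. The ring is attached through one of its carbons, the tert-butyl group through its quaternary carbon. On the left-hand side of each reaction stands the allylsilane: Si9, with its three fluorines, is bonded to the methylene carbon C3, C3 is singly bonded to C8, and C8 is double-bonded to C1. On the right-hand side stands an isomer of that molecule, with a terminal methylene end at C3 and the trifluorosilyl group on C1. In both reactions the right-hand side has a new bond, Si9-C1, and the Si9-C3 bond is lost. C3-C8 rises to a double bond, and C8-C1 drops to a single bond. The changed group stands directly on C1, an atom whose bonds change, on both sides. On the left-hand side, C1 is an alkene carbon at the other end of the three-carbon chain from Si9. On the right-hand side, C1 carries Si9 itself.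

A difference of 1.0 kcal/mol or less is too close to call; above that, the lower reaction energy is the more negative or less positive one; right-hand side less left-hand side, taken between the reactant and the product, each at its lowest located minimum: that is either member's reaction energy; reactants and products keep the structures optimised at B3LYP-D3(BJ)/def2-SVP, where their harmonic frequencies are computed as well; the level B3LYP-D3(BJ)/def2-SVP and the gas phase are common to the four reaction energies; in the zero-point-corrected energy each molecule's electronic energy is raised by the zero-point energy of its harmonic vibrations.

For the reaction energy in electronic energy the calculation returns 6.0 kcal/mol for the 3-pyridyl member and 2.1 kcal/mol for the tert-butyl member: a difference of 3.9 kcal/mol, and the tert-butyl member lies lower.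

In the zero-point-corrected energy the 3-pyridyl member shows a reaction energy of 5.8 kcal/mol, the tert-butyl member one of 2.1 kcal/mol: the tert-butyl member is lower in reaction energy by 3.7 kcal/mol.

Subtracting the 3-pyridyl member's reaction energy from the tert-butyl member's gives the energy of a formal exchange: the tert-butyl member's reaction forwards, the 3-pyridyl member's backwards.

From electronic energy to the zero-point-corrected energy, -0.2 kcal/mol is the shift of the 3-pyridyl member's reaction energy and 0.0 kcal/mol that of the tert-butyl member's; that takes the difference from -3.9 kcal/mol to -3.7 kcal/mol: a change of 0.2 kcal/mol.

From 183 reactions of this class 241 pairs were formed and counted: signs aside, the median is 0.2 kcal/mol for a reaction energy's shift and 0.2 kcal/mol for a difference's change, and 0.3 kcal/mol bounds the change in eight pairs out of ten; of 133 pairs with a lower member in electronic energy, that member is still the lower in the zero-point-corrected energy in 120, the other one in none, and the call is too close in 13; this pair is part of that count.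

If a further pair from the class is to be judged, carry the difference in electronic energy over unchanged; eight times out of ten the difference in the zero-point-corrected energy lies within 0.3 kcal/mol of that; in 120 of the 133 ranked pairs the lower member stays the same; in this class one reaction energy alone shifts no more than a difference changes: 0.2 kcal/mol against 0.2 kcal/mol in the median; what is measured is the change of the kind of energy, not the error of the harmonic treatment.

For this pair the rule is off by 0.2 kcal/mol, a miss within the 0.3 kcal/mol that covers eight pairs in ten; in electronic energy as in the zero-point-corrected energy, the lower reaction energy belongs to the tert-butyl member.

How often such an estimate holds was counted on some computed cases of the class; for further cases it may hold less often.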